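In the reactant of `C[C:1](=[CH2:3])[CH-:7][N+:4](C1CCCC1)=[CH2:2]>>C[C:1]1=[CH:7][N:4](C2CCCC2)[CH2:2][CH2:3]1`, a methyl group sits on C1 and a cyclopentyl group sits on N4. C7 lies between these two atoms, carries one hydrogen and bears the formal negative charge, while N4 bears the formal positive charge. C2 and C3 are methylene ends: C2 is doubly bonded to N4, and C3 is doubly bonded to C1. The new bond is C2-C3, which forms between these two ends. In the drawing, C7-C1 rises to a double bond, N4-C2 drops to a single bond and C1-C3 drops to a single bond. The product carries a five-membered ring and no formal charges. The step drawn here, read from left to right, is a 1,5-electrocyclisation of a C-vinyl azomethine ylide.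

How high is the barrier to this closure? Which number is meant when that barrier is quoted: the bare electronic energy, or a quantity that includes vibrational and thermal terms? And how far does the value move when the same structures are taken to other levels of theory?

Energies are given in electronic energy at ωB97M-V/def2-TZVP//B3LYP-D3(BJ)/def2-SVP in the gas phase and a barrier is counted from the reactant at its lowest located minimum, unless something else is named. On that footing, the ring closure faces a 9.6 kcal/mol barrier in electronic energy above the reactant at its lowest located minimum at ωB97M-V/def2-TZVP//B3LYP-D3(BJ)/def2-SVP in the gas phase.

The first term to include is the zero-point energy. Zero-point energy is the vibrational energy that a molecule retains even in its lowest vibrational state. With this term, the step has a 9.3 kcal/mol barrier in electronic energy with zero-point energy above the reactant at its lowest located minimum at ωB97M-V/def2-TZVP//B3LYP-D3(BJ)/def2-SVP in the gas phase. Seen as a shift, at B3LYP-D3(BJ)/def2-SVP in the gas phase, electronic energy with zero-point energy in place of electronic energy moves the barrier, counted from the reactant at its lowest located minimum, by 0.3 kcal/mol: the two values count as about the same.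

Enthalpy is the next kind of energy, and the climb comes out as an 8.8 kcal/mol barrier in enthalpy above the reactant at its lowest located minimum at ωB97M-V/def2-TZVP//B3LYP-D3(BJ)/def2-SVP in the gas phase. As a shift, at B3LYP-D3(BJ)/def2-SVP in the gas phase, enthalpy in place of electronic energy moves the barrier, counted from the reactant at its lowest located minimum, by 0.8 kcal/mol: the two values count as about the same.

Free energy comes next, and the step has a 9.9 kcal/mol barrier in free energy (harmonic, 1 atm) above the reactant at its lowest located minimum at ωB97M-V/def2-TZVP//B3LYP-D3(BJ)/def2-SVP in the gas phase. In the same comparison, at B3LYP-D3(BJ)/def2-SVP in the gas phase, free energy (harmonic, 1 atm) in place of electronic energy moves the barrier, counted from the reactant at its lowest located minimum, by 0.3 kcal/mol: the two values count as about the same.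

The treatment of low modes is a further setting, and the step then has a 9.8 kcal/mol barrier in free energy (low modes after Grimme, 1 atm) above the reactant at its lowest located minimum at ωB97M-V/def2-TZVP//B3LYP-D3(BJ)/def2-SVP in the gas phase. Counted as a shift, at B3LYP-D3(BJ)/def2-SVP in the gas phase, free energy (low modes after Grimme, 1 atm) in place of electronic energy moves the barrier, counted from the reactant at its lowest located minimum, by 0.2 kcal/mol: the two values count as about the same.

The standard state is the last setting of this kind. The harmonic treatment then yields a 9.9 kcal/mol barrier in free energy (harmonic, 1 M) above the reactant at its lowest located minimum at ωB97M-V/def2-TZVP//B3LYP-D3(BJ)/def2-SVP in the gas phase. The treatment of low modes yields a 9.8 kcal/mol barrier in free energy (low modes after Grimme, 1 M) above the reactant at its lowest located minimum at ωB97M-V/def2-TZVP//B3LYP-D3(BJ)/def2-SVP in the gas phase.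

The kind of energy now stays fixed, and the level of theory changes. Keeping the structures of the saddle point and of the minima on both sides as B3LYP-D3(BJ)/def2-SVP gave them, the barrier in electronic energy above the reactant at its lowest located minimum in the gas phase is 10.1 kcal/mol at B3LYP-D3(BJ)/def2-SVP, 9.6 kcal/mol at B3LYP/6-31G(d), 10.2 kcal/mol at ωB97X-D/6-311+G(d,p) and 9.6 kcal/mol at ωB97M-V/def2-TZVP. Set against the level of the geometry itself, in electronic energy in the gas phase, the change from B3LYP-D3(BJ)/def2-SVP to B3LYP/6-31G(d)//B3LYP-D3(BJ)/def2-SVP moves the barrier, counted from the reactant at its lowest located minimum, by 0.5 kcal/mol: the two values count as about the same. For the remaining range-separated functional, in electronic energy in the gas phase, the change from B3LYP-D3(BJ)/def2-SVP to ωB97X-D/6-311+G(d,p)//B3LYP-D3(BJ)/def2-SVP moves the barrier, counted from the reactant at its lowest located minimum, by 0.1 kcal/mol: the two values count as about the same.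

The path ends at the ring. The step has a -44.3 kcal/mol reaction energy in electronic energy between the minima at the two ends of the path at ωB97M-V/def2-TZVP//B3LYP-D3(BJ)/def2-SVP in the gas phase. The step has a -38.4 kcal/mol reaction energy in electronic energy between the minima at the two ends of the path at B3LYP-D3(BJ)/def2-SVP in the gas phase.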